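Student: How do these two molecules join up into a ring, and how high is the climb on the way?

Tutor: Let us start with the drawing and read it slowly: `CC[C:7]#[N+:1][S-:8].c1csc([CH:6]=[O:2])c1>>CC[C:7]1=[N:1][S:8][O:2][C@H:6]1c1cccs1`. On the left stand two partners. In `CC[C:7]#[N+:1][S-:8]` an ethyl group sits on C7, C7 is joined to N1, and N1 is joined to S8, so the three atoms make a chain with C7 and S8 at its two ends. N1 carries the positive formal charge and S8 the negative one. In `[O:2]=[CH:6]c1cccs1` the reacting atoms are those of the aldehyde group: C6 carries one hydrogen and the thiophene ring, attached at the ring carbon next to the ring sulfur, and O2 is double-bonded to C6. Now look at the right side, `CC[C:7]1=[N:1][S:8][O:2][C@H:6]1c1cccs1`. The ethyl group has stayed on C7 and the thiophene ring on C6, and the atoms run C7, N1, S8, O2, C6 and back to C7. Comparing the two sides, two bonds must form: C7-C6 and S8-O2. C6-O2 drops to a single bond. C7-N1, drawn triple on the left, is drawn double on the right. The formal charges on N1 and S8 are gone from the drawing.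

The step drawn here, read from left to right, is a 1,3-dipolar cycloaddition of a nitrile sulfide to a carbonyl group. This way round is one of two ways in which these two partners could add; calculation alone does not settle which way such partners take in an experiment.

Now we can follow the atoms along the path, and two conventions come along with the numbers. For the energies, what follows is electronic energy at B3LYP-D3(BJ)/def2-SVP in the gas phase, with each barrier counted from the complex of the two partners, wherever nothing else is named. For the bonds, charges are IAO charges and bond orders are Wiberg bond orders in the IAO basis. The path runs in one stage.

Keep your eye on the four atoms of the two new bonds, C7 with C6 and S8 with O2, and follow them in the calculation: once 23% of the stretch of the path in which the bonds change lies behind, the electronic energy at B3LYP-D3(BJ)/def2-SVP in the gas phase has come to 15.0 kcal/mol above the complex of the two partners; C7-C6 measures 2.37 Å (bond order 0.11), S8-O2 measures 2.61 Å (0.09).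

Where does the transition state lie? The transition state comes at 54% of the stretch of the path in which the bonds change. How high does it stand? The calculation finds a barrier of 23.6 kcal/mol at B3LYP-D3(BJ)/def2-SVP in the gas phase, in electronic energy, above the complex of the two partners. Beside that stands a barrier of 25.1 kcal/mol at ωB97M-V/def2-TZVP//B3LYP-D3(BJ)/def2-SVP in the gas phase, in electronic energy, above the complex of the two partners. How far have the bond changes come at that point? Judged by how far the bond changes have come at the transition state, 43% on average (under 40% early, over 60% late), the transition state is central; the per cent of the stretch says where it lies on the way, which is another measure.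

Now look again at C7-C6 and S8-O2: once 74% of the stretch of the path in which the bonds change lies behind, the electronic energy at B3LYP-D3(BJ)/def2-SVP in the gas phase has come to 17.7 kcal/mol above the complex of the two partners; C7-C6 measures 1.66 Å (bond order 0.80), S8-O2 measures 2.21 Å (0.56).

The path goes on beyond the point at 74% of that stretch: the energy there is still 18.0 kcal/mol above the minimum at the product end of the path. For the whole step the calculation finds a -0.3 kcal/mol reaction energy at B3LYP-D3(BJ)/def2-SVP in the gas phase, in electronic energy, between the minima at the two ends of the path. B3LYP-D3(BJ)/def2-SVP puts this step's reaction energy too high: on the same geometries ωB97M-V/def2-TZVP gives -13.9 kcal/mol.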